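How high is the barrier in this step? I go to the drawing first. `COc1cc2c(c(C)c1OC)CC[C:6](=[O:4])[C@H]2C.[RuH2:1]<-1<-2(<-[P](CC[NH:5]1CC[P]2(C(C)C)C(C)C)(C(C)C)C(C)C)<-[C-]#[O+]>>COc1cc2c(c(C)c1OC)CC[C@@H:6]([O-:4])[C@H]2C.[RuH+:1]<-1<-2(<-[P](CC[NH:5]1CC[P]2(C(C)C)C(C)C)(C(C)C)C(C)C)<-[C-]#[O+]`. The change drawn is a hydride transfer from ruthenium to a carbonyl carbon, which gives an ion pair. By the drawing, C6-H1 forms, and Ru1-H1 breaks. Behind both energies and geometries stands OrbMol v2, which is a neural network potential. Arrows in the drawing mark ligands that give both electrons of the bond. Now I read the metal. The ligands of Ru1 at the start include carbon monoxide and an amine pincer with two diisopropylphosphino arms. Ru1 also holds H1 and a second hydride, and N5 of the pincer carries H5. The acceptor is a ketone: C6 carries O4 and sits in a ring fused to a benzene ring, beside a carbon with a methyl group. The two molecules form a single complex at the start.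

The forecaster was given the structures, the type of step, the method and a remark on the start, and no number. The forecaster noted that H1 sat across from the other hydride, and it reasoned that the hard push between them left Ru1-H1 long, weak and unusually hydridic. It judged that the electron-rich phosphino arms added to that push, while the carbon monoxide withdrew only modestly. It mistakenly reasoned that the ketone, with no aryl group conjugated to C6, was a less eager acceptor than an aryl ketone, when in fact such conjugation usually makes a carbonyl less electrophilic. It also reasoned that the methyl-bearing carbon beside C6 added some hindrance without shutting the outer-sphere approach. It took the decisive feature to be N5-H5, which stayed intact and lent a hydrogen bond to O4, steadying the growing alkoxide charge at the transition state and holding the ion pair together afterwards. It allowed that separating charge cost energy, but it expected the pair to stay in contact, with the remaining hydride steadying the open site on the metal. From this it expected a modest barrier and a mildly uphill step. It reasoned that an uphill step made the saddle point somewhat late and like the ion pair, with the hydride still between the centres and Ru1-H1 stretched only modestly.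

I turn to the calculation. OrbMol v2 approximates ωB97M-V/def2-TZVPD; a small network trained at this level on like steps corrected the electronic energies. Electronic energies include no zero-point energy, while a hydrogen moves in this step. Counting starts at the starting minimum, with gas-phase electronic energy. I find a climb of 13.0 kcal/mol to the saddle point. One conformer and arrangement of the partners was followed, and a lower one may exist. For the barrier the guess was 10.0 kcal/mol, 3.0 kcal/mol too low. The second minimum sits 9.3 kcal/mol above the first. For end minus start the guess stood at 5.0 kcal/mol, 4.3 kcal/mol too low.

Now I follow the moving hydrogen. C6-H1 measures 1.58 Å at the saddle. The guess for C6-H1 at the saddle point, 1.55 Å, proved 0.03 Å too short. Ru1-H1 is 1.76 Å at the transition state. On Ru1-H1 at the saddle the forecaster offered 1.87 Å, which is 0.11 Å too long. The angle Ru1-H1-C6 measures 144° in the transition state. I check the other contact. At the transition state N5-H5 comes to 1.03 Å. At the saddle point O4···H5 stands at 2.06 Å. The angle N5-H5-O4 measures 143° at the transition state. O4-C6 is 1.25 Å at the saddle point. At the saddle point Ru1-N5 reads 2.18 Å. At the end H1 still bridges to Ru1, although the drawing gives no bond. At the end H5 is still on N5 and holds O4, and the two ions lie together as a pair. No bond lengths are given for the start and the end, as too few were checked. Just this step of the cycle was calculated.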